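Trifluoromethoxy member: `[CH3:6][OH:1].CC(C)(OC(F)(F)F)[CH:8]=[O:7]>>[CH2:6]=[O:1].CC(C)(OC(F)(F)F)[CH2:8][OH:7]`

2-pyridyl member: `[CH3:6][OH:1].CC(C)(c1ccccn1)[CH:8]=[O:7]>>[CH2:6]=[O:1].CC(C)(c1ccccn1)[CH2:8][OH:7]`

The two reactions shown share their class: either one, taken from left to right as drawn, is an uncatalysed transfer of two hydrogens from an alcohol to a carbonyl group.

Same in both: methanol on the left-hand side, formaldehyde on the right-hand side, and the same six named atoms, with C6, O1, H6 and H1 in methanol and C8 and O7 in the aldehyde group of the partner. In each member, that partner is an aldehyde whose carbon C8 is bonded to a carbon carrying two methyl groups and the varied group. On the right-hand side, the partner has become a primary alcohol, with the former H6 now on C8 and the former H1 on O7. New on the right: H6-C8 and H1-O7. Gone from the left: H6-C6 and O1-H1. C6-O1 rises to a double bond, and C8-O7 drops to a single bond. Now the one changed group. The trifluoromethoxy member has a trifluoromethoxy group, bonded through its oxygen; the 2-pyridyl member has a 2-pyridyl ring, bonded through the ring carbon beside the ring nitrogen. On both sides of each reaction, this group stands on the carbon next to C8, and none of its own atoms has a bond that changes.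

A reaction energy is, for both members, the difference between the separate, relaxed molecules of the two sides, left-hand side subtracted from right-hand side; lower means further towards the negative; at 1.0 kcal/mol or less apart, two reaction energies are too close to call; the structures of reactants and products were optimised once, at B3LYP-D3(BJ)/def2-SVP, and both levels use them; neither the kind of energy nor the medium changes: each number is an electronic reaction energy in the gas phase.

The reaction energies at M06-2X/def2-TZVP are 1.8 kcal/mol (the trifluoromethoxy member) and 2.9 kcal/mol (the 2-pyridyl member); the trifluoromethoxy member's reaction energy is the lower of the two, by 1.1 kcal/mol.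

At ωB97M-V/def2-TZVP the reaction energy of the trifluoromethoxy member is 1.7 kcal/mol and that of the 2-pyridyl member 2.4 kcal/mol; neither is named as the lower, since 0.7 kcal/mol is too close to call.

On paper, the 2-pyridyl member's reaction forwards and the trifluoromethoxy member's backwards add up to an exchange, whose energy is the 2-pyridyl member's reaction energy less the trifluoromethoxy member's.

The step from M06-2X/def2-TZVP to ωB97M-V/def2-TZVP changes the reaction energy of the trifluoromethoxy member by -0.1 kcal/mol and that of the 2-pyridyl member by -0.5 kcal/mol; with its sign, the difference is +1.1 kcal/mol before and +0.7 kcal/mol after the change, 0.4 kcal/mol apart.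

For this class the count runs over 249 pairs, which draw on 225 reactions: the median sizes are 0.2 kcal/mol for the shift of a reaction energy and 0.2 kcal/mol for the change of a difference; in eight pairs out of ten the change stays at 0.4 kcal/mol or less; 154 pairs can be ranked at M06-2X/def2-TZVP, and at ωB97M-V/def2-TZVP the ranking is unchanged in 150, reversed in none and lost, as too close, in 4; this pair was itself counted.

In the case of one more pair from this class, the difference at M06-2X/def2-TZVP is kept as the estimate at ωB97M-V/def2-TZVP, with 0.4 kcal/mol either way covering eight cases out of ten; the ranking is kept in 150 of 154 ranked pairs; for a single reaction energy the median shift, 0.2 kcal/mol, is not above the 0.2 kcal/mol by which a difference changes; the accuracy of either level is not what these counts test.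

Held against that rule, this pair's difference changes by 0.4 kcal/mol, within the rule's 0.4 kcal/mol; at M06-2X/def2-TZVP the lower reaction energy belongs to the trifluoromethoxy member; at ωB97M-V/def2-TZVP the call is too close.

How often such an estimate holds was counted on some computed cases of the class; for further cases it may hold less often.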